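`N[CH:5]=[O:4].N/[CH:3]=[CH:1]/O`

Two bonds have to be made here: C5-C1 forms and O4-C3 forms. Two double bonds pay for them: C1-C3 drops to a single bond, and C5-O4 drops to a single bond. The partners are `N[CH:5]=[O:4]`, which brings the carbonyl carbon C5 and its oxygen O4, and `N/[CH:3]=[CH:1]/O`, whose alkene carbons are C1, bearing the hydroxyl group, and C3, bearing the amino group. The product is `N[C@H:5]1[O:4][C@H:3](N)[CH:1]1O`, a saturated ring of one oxygen and three carbons, with an amino group on each carbon next to the oxygen. At the saddle point the reacting atoms C5, O4, C3 and C1 form a ring of four atoms.

As somebody who plans reactions and only reads calculations, I put two plain questions. How high is the climb from the two free molecules to that saddle point? And how much does the answer move when the energy is taken again at another level, on structures that stay as they were optimised?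

A word on bookkeeping comes in front of any energy: unless something else is named, an energy here is an electronic energy at B3LYP-D3(BJ)/def2-SVP in the gas phase, and a barrier is counted from the separated molecules. At the geometry's own level the calculation gives a barrier of 44.2 kcal/mol in electronic energy above the separated molecules at B3LYP-D3(BJ)/def2-SVP in the gas phase.

Next comes the same functional with its correction term left off, as a single point on each of the stored structures. Here the calculation gives a barrier of 49.0 kcal/mol in electronic energy above the separated molecules at B3LYP/def2-SVP//B3LYP-D3(BJ)/def2-SVP in the gas phase. Set against the geometry's own level, going from B3LYP-D3(BJ)/def2-SVP to B3LYP/def2-SVP//B3LYP-D3(BJ)/def2-SVP, in electronic energy in the gas phase, raises the barrier, counted from the separated molecules, by 4.8 kcal/mol.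

Then a different functional, which also brings a different basis set, again as single points. For this one the calculation gives a barrier of 45.3 kcal/mol in electronic energy above the separated molecules at ωB97M-V/def2-TZVP//B3LYP-D3(BJ)/def2-SVP in the gas phase. According to the calculation, going from B3LYP-D3(BJ)/def2-SVP to ωB97M-V/def2-TZVP//B3LYP-D3(BJ)/def2-SVP, in electronic energy in the gas phase, raises the barrier, counted from the separated molecules, by 1.1 kcal/mol.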